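How far does the barrier of `[CH:5]#[N+:2][NH-:7].CCC(=O)/[CH:4]=[CH:9]/C>>CCC(=O)[C@@H:4]1[NH:7][N:2]=[CH:5][C@H:9]1C` differ from one level of theory to another?

Let us take it slowly, beginning with the bonds. C5-C9 and N7-C4 are the two new bonds, and they join the ends of the three-atom chain C5, N2, N7 to the two carbons of the alkene. C9-C4 drops to a single bond in the same step. C5-N2, drawn triple on the left, stands double in the product. The atoms C4, N7, N2, C5 and C9 then make up the five-membered ring of the product, with the methyl group on C9 and the carbonyl group on C4. As drawn, from left to right, this step is a 1,3-dipolar cycloaddition of a nitrile imine to an alkene.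

At the saddle point the reacting atoms form a ring of five atoms, and the non-reacting carbonyl group on C4 is s-cis: its oxygen stands on the same side of its bond to C4 as the double bond C9-C4. The saddle point and the minima on both sides were optimised at B3LYP-D3(BJ)/def2-SVP, and every other level you will meet here is a single point on those structures.

Your question splits in two. How far from the barrier at the geometry's own level does each other level stand, and in which direction? What are the barriers themselves, and what are the reaction energies?

A word on the setting comes first. The setting, unless another is named: electronic energy, B3LYP-D3(BJ)/def2-SVP, the gas phase, with a barrier measured from the separated molecules.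

Take the shifts one level at a time. Set against B3LYP-D3(BJ)/def2-SVP, B3LYP/def2-SVP//B3LYP-D3(BJ)/def2-SVP raises the barrier, counted from the separated molecules, by 7.2 kcal/mol; both barriers are in electronic energy in the gas phase. Then, set against B3LYP-D3(BJ)/def2-SVP, M06-2X/def2-TZVP//B3LYP-D3(BJ)/def2-SVP raises the barrier, counted from the separated molecules, by 4.2 kcal/mol; both barriers are in electronic energy in the gas phase. For the remaining level, set against B3LYP-D3(BJ)/def2-SVP, PBE0-D3(BJ)/def2-SVP//B3LYP-D3(BJ)/def2-SVP moves the barrier, counted from the separated molecules, by 0.4 kcal/mol: the two values count as about the same; both barriers are in electronic energy in the gas phase.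

Now the barriers themselves. The step has a barrier of 2.0 kcal/mol at B3LYP-D3(BJ)/def2-SVP in the gas phase, in electronic energy, above the separated molecules. Then there is a barrier of 9.2 kcal/mol at B3LYP/def2-SVP//B3LYP-D3(BJ)/def2-SVP in the gas phase, in electronic energy, above the separated molecules. Next comes a barrier of 6.2 kcal/mol at M06-2X/def2-TZVP//B3LYP-D3(BJ)/def2-SVP in the gas phase, in electronic energy, above the separated molecules. The calculation then gives a barrier of 1.6 kcal/mol at PBE0-D3(BJ)/def2-SVP//B3LYP-D3(BJ)/def2-SVP in the gas phase, in electronic energy, above the separated molecules, and a barrier of 8.7 kcal/mol at PBE0-D3(BJ)/def2-SVP//B3LYP-D3(BJ)/def2-SVP in the gas phase, in electronic energy, above the complex of the two partners. The depth of the complex is no sharp number here: in a double-zeta basis close partners borrow each other's basis functions, and that lowers both the complex and the transition state by a few kcal/mol against the separated molecules.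

Now the reaction energies. The step closes with a -59.1 kcal/mol reaction energy at B3LYP-D3(BJ)/def2-SVP in the gas phase, in electronic energy, between the separate, relaxed molecules of the two sides. Then there is a -52.5 kcal/mol reaction energy at B3LYP/def2-SVP//B3LYP-D3(BJ)/def2-SVP in the gas phase, in electronic energy, between the separate, relaxed molecules of the two sides. Next comes a -61.9 kcal/mol reaction energy at M06-2X/def2-TZVP//B3LYP-D3(BJ)/def2-SVP in the gas phase, in electronic energy, between the separate, relaxed molecules of the two sides. The calculation ends on a -68.3 kcal/mol reaction energy at PBE0-D3(BJ)/def2-SVP//B3LYP-D3(BJ)/def2-SVP in the gas phase, in electronic energy, between the separate, relaxed molecules of the two sides.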